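The bonds to make and break come straight off the drawing `C[C@H:3]([O:6][CH3:8])[CH:7]=[O:4]>>[O:6]=[CH2:8].C/[CH:3]=[CH:7]/[OH:4]`: O4-H8 forms, and C8-H8 and O6-C3 break. Three others change order as drawn: C8-O6 rises to a double bond, C3-C7 rises to a double bond, and C7-O4 drops to a single bond. In bench terms, the methoxy group on C3 hands its hydrogen H8 to the aldehyde oxygen O4. What remains of that group leaves as `C=O`, and the carbon chain stays behind as `C/C=C/O`. One molecule goes in, two come out, and no reagent is drawn.

At the saddle point the reacting atoms form a ring of six atoms. That saddle point and the minima on both sides were optimised at B3LYP-D3(BJ)/def2-SVP in the gas phase. Every other level here is a single point on those geometries.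

Two questions matter to anyone planning around such a step. How high is the barrier? And if I read a barrier for this step in a paper, how much does the level attached to it change the number?

What follows is electronic energy at B3LYP-D3(BJ)/def2-SVP in the gas phase wherever nothing else is named, with each barrier counted from the minimum at the reactant end of the path. The step has to get over a barrier of 51.9 kcal/mol in electronic energy above the minimum at the reactant end of the path at B3LYP-D3(BJ)/def2-SVP in the gas phase. A second reading of the same structures brings a barrier of 52.5 kcal/mol in electronic energy above the minimum at the reactant end of the path at B3LYP/def2-SVP//B3LYP-D3(BJ)/def2-SVP in the gas phase. The third reading is computed as a barrier of 60.9 kcal/mol in electronic energy above the minimum at the reactant end of the path at M06-2X/def2-TZVP//B3LYP-D3(BJ)/def2-SVP in the gas phase. The fourth reading comes out as a barrier of 60.7 kcal/mol in electronic energy above the minimum at the reactant end of the path at ωB97M-V/def2-TZVP//B3LYP-D3(BJ)/def2-SVP in the gas phase.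

Now the reaction energies, taken in the same sequence. The step carries an 11.5 kcal/mol reaction energy in electronic energy between the minima at the two ends of the path at B3LYP-D3(BJ)/def2-SVP in the gas phase. The second reading has a 10.6 kcal/mol reaction energy in electronic energy between the minima at the two ends of the path at B3LYP/def2-SVP//B3LYP-D3(BJ)/def2-SVP in the gas phase. The third reading brings a 13.3 kcal/mol reaction energy in electronic energy between the minima at the two ends of the path at M06-2X/def2-TZVP//B3LYP-D3(BJ)/def2-SVP in the gas phase. The fourth ends on a 13.1 kcal/mol reaction energy in electronic energy between the minima at the two ends of the path at ωB97M-V/def2-TZVP//B3LYP-D3(BJ)/def2-SVP in the gas phase.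

Back to the barrier, and to the gap a reader meets between one paper and another. How far does each reading stand from the level at which the structures were found?

Going from B3LYP-D3(BJ)/def2-SVP to B3LYP/def2-SVP//B3LYP-D3(BJ)/def2-SVP, in electronic energy in the gas phase, moves the barrier, counted from the minimum at the reactant end of the path, by 0.6 kcal/mol, which counts as about the same. Taking the next name in turn, going from B3LYP-D3(BJ)/def2-SVP to M06-2X/def2-TZVP//B3LYP-D3(BJ)/def2-SVP, in electronic energy in the gas phase, raises the barrier, counted from the minimum at the reactant end of the path, by 9.0 kcal/mol. For the remaining name, going from B3LYP-D3(BJ)/def2-SVP to ωB97M-V/def2-TZVP//B3LYP-D3(BJ)/def2-SVP, in electronic energy in the gas phase, raises the barrier, counted from the minimum at the reactant end of the path, by 8.8 kcal/mol.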